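The case turns on one group, and the drawn structures show where it stands. In `[CH2:3]=[N+:9]=[N-:6].c1coc([C:1]#[CH:2])n1>>c1coc([C:1]2=[CH:2][CH2:3][N:9]=[N:6]2)n1` diazomethane, `C=[N+]=[N-]`, meets an alkyne whose internal carbon C1 bears an oxazol-2-yl ring, joined through the ring carbon that lies between oxygen and nitrogen. In `[CH2:3]=[N+:9]=[N-:6].COC(=O)c1ccc([C:1]#[CH:2])cc1>>COC(=O)c1ccc([C:1]2=[CH:2][CH2:3][N:9]=[N:6]2)cc1` the same dipole meets an alkyne whose C1 bears a 4-(methoxycarbonyl)phenyl ring, with the ester group para to C1 on the benzene ring. The terminal carbon C2 carries hydrogen in both. C3-C2 forms and N6-C1 forms, closing a ring of five atoms, and in the drawn product C3-N9 drops to a single bond and C1-C2 drops from a triple to a double bond. The varied group therefore sits directly on an atom that gains a bond.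

From the structures the forecaster reasoned that diazomethane would behave as a nucleophilic dipole. It argued that the barrier would depend mainly on how low the empty orbital of the alkyne lay. The forecaster thought the ester group would act from a remote position, with its pull diluted by the benzene ring. It expected the oxazole nitrogen to act as an acceptor conjugated directly with the alkyne. The oxazole ring should then lower the empty orbital further and should better accommodate negative charge on C1. The forecaster concluded that the oxazol-2-yl member should have the lower barrier and named a figure for the gap.

Here the level is ωB97M-V/def2-TZVP//B3LYP-D3(BJ)/def2-SVP in the gas phase, energies are told in electronic energy and a barrier is measured from the separated molecules, save where something else is named. On the ordering of the two members: the blind forecast that the oxazol-2-yl member would have the lower barrier holds: the barrier in electronic energy above the separated molecules at ωB97M-V/def2-TZVP//B3LYP-D3(BJ)/def2-SVP in the gas phase for the 4-(methoxycarbonyl)phenyl member, 15.9 kcal/mol, is higher than that for the oxazol-2-yl member, 14.3 kcal/mol. The blind forecast of 1.5 kcal/mol for the gap by which the oxazol-2-yl member would lie below the other, both barriers taken in electronic energy above the separated molecules at ωB97M-V/def2-TZVP//B3LYP-D3(BJ)/def2-SVP in the gas phase, came out 0.1 kcal/mol too small, which counts as a hit. Counted across the pair, the barrier in electronic energy above the separated molecules at ωB97M-V/def2-TZVP//B3LYP-D3(BJ)/def2-SVP in the gas phase of the 4-(methoxycarbonyl)phenyl member lies 1.6 kcal/mol above that of the oxazol-2-yl member.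

The transition states come next. By bond order is meant the Wiberg bond order in the IAO basis, by charge the IAO charge, at B3LYP-D3(BJ)/def2-SVP. The group stands on C1. The bond to ask about next is N6-C1, taken beside the other forming bond, C3-C2. At the transition state of the oxazol-2-yl member, C3-C2 is further along than N6-C1, and at the transition state of the 4-(methoxycarbonyl)phenyl member, N6-C1 is less advanced than C3-C2. Across the pair, the transition state is early in both members. The two members are about the same in the mean share of their change in bond order that the two forming bonds have made, the charge on C3, the charge on N6, the charge on C1 and the synchronicity, all at the transition state. At the terminal alkyne carbon, the charge on C2 at the transition state of the 4-(methoxycarbonyl)phenyl member, -0.22 e, is more negative than that at the transition state of the oxazol-2-yl member, -0.19 e. The step ends in the five-membered ring, and the reaction energy in electronic energy between the separate, relaxed molecules of the two sides at ωB97M-V/def2-TZVP//B3LYP-D3(BJ)/def2-SVP in the gas phase for the oxazol-2-yl member, -59.9 kcal/mol, is lower than that for the 4-(methoxycarbonyl)phenyl member, -58.0 kcal/mol. The barriers can also be read at the level used for the geometries, where the barrier in electronic energy above the separated molecules at B3LYP-D3(BJ)/def2-SVP in the gas phase for the oxazol-2-yl member, 10.7 kcal/mol, and that for the 4-(methoxycarbonyl)phenyl member, 11.7 kcal/mol, are about the same.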